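`CC[C:2]#[N+:6][N-:3]C.CC[C:8]#[CH:5]>>CC[c:2]1[n:6][n:3](C)[c:8](CC)[cH:5]1`

`CC[C:2]#[N+:6][N-:3]C.OC[C:8]#[CH:5]>>CC[c:2]1[n:6][n:3](C)[c:8](CO)[cH:5]1`

The two reactions shown share their class: either one, taken from left to right as drawn, is a 1,3-dipolar cycloaddition of a nitrile imine to an alkyne.

The ethyl member and the hydroxymethyl member have the same nitrile imine on the left-hand side: ethyl on C2, C2 triple-bonded to N6, N6 bonded to N3, methyl on N3, with the positive formal charge on N6 and the negative one on N3. Beside it stands a terminal alkyne, C8 triple-bonded to C5, with hydrogen on C5 and the varied group on C8. The right-hand side of each reaction is one molecule with a five-membered ring of C2, N6, N3, C8 and C5, and it carries no formal charges. Two bonds are new in both members: C2-C5 and N3-C8. No bond breaks; C2-N6 and C5-C8, triple on the left-hand side, are ring bonds on the right-hand side. The one change between the members is the group on C8: ethyl in the ethyl member, hydroxymethyl in the hydroxymethyl member. On both sides it sits directly on an atom whose bonds change: on the alkyne carbon C8 on the left, on the ring carbon C8, bonded to N3 and C5, on the right. In the hydroxymethyl member the oxygen is bound to the carbon attached to C8, not to C8 itself.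

Reactants and products keep the structures optimised at B3LYP-D3(BJ)/def2-SVP, at whichever level their energy is computed; a difference of 1.0 kcal/mol or less is too close to call; above that, the lower reaction energy is the more negative or less positive one; neither the kind of energy nor the medium changes: each number is an electronic reaction energy in the gas phase; a reaction energy is, for both members, the difference between the separate, relaxed molecules of the two sides, left-hand side subtracted from right-hand side.

At B3LYP-D3(BJ)/def2-SVP the reaction energy of the ethyl member is -111.0 kcal/mol and that of the hydroxymethyl member -114.9 kcal/mol; the two differ by 3.9 kcal/mol, with the hydroxymethyl member the lower.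

The reaction energies at ωB97M-V/def2-TZVP are -112.7 kcal/mol (the ethyl member) and -115.4 kcal/mol (the hydroxymethyl member): a difference of 2.7 kcal/mol, and the hydroxymethyl member lies lower.

On paper, the hydroxymethyl member's reaction forwards and the ethyl member's backwards add up to an exchange, whose energy is the hydroxymethyl member's reaction energy less the ethyl member's.

As the level changes, the ethyl member's reaction energy shifts by -1.7 kcal/mol, the hydroxymethyl member's by -0.5 kcal/mol; the difference was -3.9 kcal/mol and becomes -2.7 kcal/mol: a change of 1.2 kcal/mol.

For this class the count runs over 190 pairs, which draw on 199 reactions: signs aside, the median is 2.0 kcal/mol for a reaction energy's shift and 0.4 kcal/mol for a difference's change, and 1.1 kcal/mol bounds the change in eight pairs out of ten; ranking is possible at B3LYP-D3(BJ)/def2-SVP for 136 pairs: at ωB97M-V/def2-TZVP the ranking comes out the same in 126, opposite in none, too close to call in 10; the pairs counted for the class include this pair.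

On a further pair from this class, take the difference at ωB97M-V/def2-TZVP to be its value at B3LYP-D3(BJ)/def2-SVP: within 1.1 kcal/mol of that value eight times out of ten; the lower member stays the lower in 126 of 136 pairs that can be ranked; single reaction energies are shifted at least twice as much, 2.0 kcal/mol against 0.4 kcal/mol in the median; the 1.1 kcal/mol reflects how the differences scatter, not how accurate either level is.

The rule, applied to this pair, misses by 1.2 kcal/mol, outside the 1.1 kcal/mol allowed; and the hydroxymethyl member keeps the lower reaction energy from B3LYP-D3(BJ)/def2-SVP to ωB97M-V/def2-TZVP.

How often such an estimate holds was counted on some computed cases of the class; for further cases it may hold less often.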